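Notes to self on this step. The forecaster had the structures, the bonds that change, the level and the medium, and it had no number of the calculation. The reaction as drawn: `CC[C:9](CCC#N)([CH2:4]C)[S@@:5](C)=[O:7]>>CC/[C:9](CCC#N)=[CH:4]/C.C[S:5][OH:7]`. As drawn, from left to right, this step is a sulfoxide syn elimination.

Reading the drawing: C9 carries an ethyl group, a two-carbon chain ending in the cyano group, C4 and S5. C4 is a methylene carbon with a methyl group on it, and H4 is one of its hydrogens. S5 carries a methyl group and O7. On the right side, C4-C9 rises to a double bond, S5-O7 drops to a single bond and the former H4 is bonded to O7, while S5 keeps O7 and its methyl group. H4-O7 forms, and H4-C4 and C9-S5 break.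

From there the forecaster pictured O7 reaching over to pull H4 off C4 in one motion while C9-S5 lengthened. The forecaster reasoned that the fully substituted C9 should pull the barrier down a little. It reasoned that the trisubstituted alkene should also be a comfortable outcome for the step. The forecaster judged that the cyano group and the methyl group on sulfur would contribute next to nothing to the barrier. It guessed a barrier from those points. The forecaster expected C9-S5 to be well on the way to breaking at the transition state. It expected H4 to lie roughly midway between C4 and O7. The forecaster expected breaking and forming to run in step, and it concluded that the transition state would be central.

Now the calculation. The saddle point has a single imaginary frequency of 817i cm-1. What moves in that vibration? Of the stretching of the three forming and breaking bonds in the imaginary mode, H4-O7 makes up 56%. Next, of the stretching of the three forming and breaking bonds in the imaginary mode, H4-C4 makes up 43%. For the remaining bond, of the stretching of the three forming and breaking bonds in the imaginary mode, C9-S5 makes up 1%.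

Distances, beginning on the oxygen side: the optimised structure has H4-O7 measuring 1.33 Å at the transition state, and then H4-O7 measuring 0.97 Å at the product end of the path. The blind forecast of 1.30 Å for H4-O7 at the transition state turned out 0.03 Å too short, which counts as a hit. For H4-C4 the two values are H4-C4 measuring 1.10 Å at the reactant end of the path and H4-C4 measuring 1.29 Å at the transition state. The next bond to look at is C9-S5, with C9-S5 measuring 1.91 Å at the reactant end of the path and C9-S5 measuring 2.55 Å at the transition state. The forecast of 2.25 Å for C9-S5 turned out 0.30 Å too short. The saddle point also has an angle H4-C4-C9-S5 of 3° at the transition state.

Now the bonding at that same point. By bond order is meant the Wiberg bond order in the IAO basis, by charge the IAO charge, at B3LYP-D3(BJ)/def2-SVP. The saddle point has a bond order of 0.37 for H4-O7 at the transition state, a bond order of 0.51 for H4-C4 and a bond order of 0.34 for C9-S5. Next comes a bond order of 1.31 for C4-C9. For S5 the charges are 0.99 e on S5 at the reactant end of the path and 0.57 e on S5 at the transition state. For O7 the pair is -0.89 e on O7 at the reactant end of the path and -0.70 e on O7 at the transition state.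

How far has each bond come? H4-O7 has covered 44% of the way to its product bond order; H4-C4 has covered 47% of the way to its product bond order; C9-S5 has covered 57% of the way to its product bond order. H4-C4 and H4-O7 are about equally far along at the transition state. The three forming and breaking bonds have made 50% of their change in bond order on average at the transition state, with a synchronicity of 0.92 at the transition state. The blind forecast that the transition state would be central holds: this is a central transition state. The path runs in one stage.

Now the height of the step. Unless the sentence names something else, read every energy as electronic energy at ωB97M-V/def2-TZVP on geometries from B3LYP-D3(BJ)/def2-SVP in the gas phase and every barrier as measured from the minimum at the reactant end of the path. The calculation has a 6.5 kcal/mol reaction energy between the minima at the two ends of the path, in electronic energy at ωB97M-V/def2-TZVP//B3LYP-D3(BJ)/def2-SVP in the gas phase. On the geometries optimised at B3LYP-D3(BJ)/def2-SVP, the saddle point's and those of the minima on both sides, the barrier in electronic energy above the minimum at the reactant end of the path in the gas phase comes to 21.0 kcal/mol at B3LYP-D3(BJ)/def2-SVP, 30.1 kcal/mol at M06-2X/6-31G(d), 23.7 kcal/mol at PBE0-D3(BJ)/def2-SVP, 32.5 kcal/mol at ωB97X-D/def2-TZVP and 33.4 kcal/mol at ωB97M-V/def2-TZVP. The blind forecast of 27.0 kcal/mol for the barrier in electronic energy above the minimum at the reactant end of the path at ωB97M-V/def2-TZVP//B3LYP-D3(BJ)/def2-SVP in the gas phase turned out 6.4 kcal/mol too low.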